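Start with the drawings. The azide `Fc1ccc([N:2]=[N+:7]=[N-:4])cc1` is a chain of three nitrogens: N2 carries a phenyl ring with fluorine para to that nitrogen, N7 stands in the middle with the formal plus charge, and N4 is the bare terminal nitrogen with the formal minus charge. The alkene `O=[N+]([O-])[C:6]1=[CH:9]CCC1` is a ring of five carbons with one double bond, between C6 and C9. C6 carries the nitro group and has no hydrogen. C9 carries one hydrogen and is joined to a ring methylene. So neither partner looks the same from its two reacting ends: the azide has an aryl end and a bare end, the alkene a nitro end and a hydrogen end.

That gives a fork, with two ways to pair the ends. On the nitro-bearing carbon at substituted nitrogen path, drawn in full as `Fc1ccc([N:2]=[N+:7]=[N-:4])cc1.O=[N+]([O-])[C:6]1=[CH:9]CCC1>>O=[N+]([O-])[C@:6]12CCC[C@H:9]1[N:4]=[N:7][N:2]2c1ccc(F)cc1`, N2-C6 forms and N4-C9 forms. On the nitro-bearing carbon at terminal nitrogen path, drawn as `Fc1ccc([N:2]=[N+:7]=[N-:4])cc1.O=[N+]([O-])[C:6]1=[CH:9]CCC1>>O=[N+]([O-])[C@:6]12CCC[C@H:9]1[N:2](c1ccc(F)cc1)[N:7]=[N:4]2`, N2-C9 forms and N4-C6 forms. Either way C6-C9 and N2-N7 drop to single bonds, and the product has a new five-membered ring of three nitrogens and two carbons, sharing C6 and C9 with the old ring. The aryl nitrogen ends up on the nitro-bearing carbon in one product and on the hydrogen-bearing carbon in the other.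

The forecaster reasoned that the filled orbital of the azide would meet the empty orbital of the alkene. The forecaster mistook N4 for the best nucleophile of the azide, whose nucleophilic end is in fact the substituted nitrogen, N2. It reasoned that C9 would be the electrophilic site of the alkene. The forecaster argued that any negative charge on C6 could spill onto the nitro oxygens. From its mistaken premise about N4, the forecaster reasoned that the best match would be N4 on C9 with N2 closing onto C6. On that premise, the other pairing should have a poorer orbital match. The forecaster expected that the nitro-bearing carbon at substituted nitrogen path would have the lower barrier.

Here the level is ωB97M-V/def2-TZVP//B3LYP-D3(BJ)/def2-SVP in the gas phase, energies are told in electronic energy and a barrier is measured from the separated molecules, save where something else is named. On the barriers, the blind forecast that the nitro-bearing carbon at substituted nitrogen path would have the lower barrier does not hold: the barrier in electronic energy above the separated molecules at ωB97M-V/def2-TZVP//B3LYP-D3(BJ)/def2-SVP in the gas phase on the nitro-bearing carbon at substituted nitrogen path, 14.9 kcal/mol, and that on the nitro-bearing carbon at terminal nitrogen path, 15.2 kcal/mol, are about the same.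

Next, the saddle points themselves, one path at a time. By bond order is meant the Wiberg bond order in the IAO basis, at B3LYP-D3(BJ)/def2-SVP. The reacting atoms at the transition state of the nitro-bearing carbon at substituted nitrogen path form a ring of five atoms. There, N2-C6 has made 28% of its change in bond order at the transition state of the nitro-bearing carbon at substituted nitrogen path, and N4-C9 has made 42% of its change in bond order.

Now the other pairing: N2-C9 has made 36% of its change in bond order at the transition state of the nitro-bearing carbon at terminal nitrogen path, and N4-C6 has made 32% of its change in bond order. For this pair of bonds, at the transition state of the nitro-bearing carbon at terminal nitrogen path, N2-C9 and N4-C6 are about equally far along.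

Back to the gap between the two barriers. The barrier in electronic energy above the separated molecules at ωB97M-V/def2-TZVP//B3LYP-D3(BJ)/def2-SVP in the gas phase of the nitro-bearing carbon at terminal nitrogen path and that of the nitro-bearing carbon at substituted nitrogen path lie 0.3 kcal/mol apart, which counts as about the same. For the fork as a whole, the nitro-bearing carbon at substituted nitrogen path and the nitro-bearing carbon at terminal nitrogen path lie too close to name a winner.

What do the two saddle points look like side by side? On position along the path, the transition state is early in both paths. On the progress of the new bonds, the mean share of their change in bond order that the two forming bonds have made at the transition state of the nitro-bearing carbon at substituted nitrogen path, 35%, and that at the transition state of the nitro-bearing carbon at terminal nitrogen path, 34%, are about the same. How evenly do the two new bonds form? In the calculation, the synchronicity at the transition state of the nitro-bearing carbon at substituted nitrogen path, 0.80, is smaller than that at the transition state of the nitro-bearing carbon at terminal nitrogen path, 0.94.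

And the products? The reaction energy in electronic energy between the separate, relaxed molecules of the two sides at ωB97M-V/def2-TZVP//B3LYP-D3(BJ)/def2-SVP in the gas phase on the nitro-bearing carbon at substituted nitrogen path, -34.0 kcal/mol, and that on the nitro-bearing carbon at terminal nitrogen path, -33.2 kcal/mol, are about the same.

The last question is how the two barriers stand at the level of the geometries, and there the barrier in electronic energy above the separated molecules at B3LYP-D3(BJ)/def2-SVP in the gas phase on the nitro-bearing carbon at terminal nitrogen path, 9.6 kcal/mol, is higher than that on the nitro-bearing carbon at substituted nitrogen path, 8.3 kcal/mol.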